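In `COC(=O)C[N+:9]([BH-:8](C)C)=[C:7](C)C>>COC(=O)C[N:9]([B:8](C)C)[CH:7](C)C`, the groups around the reacting atoms can be read off one by one. B8 carries two methyl groups and the hydrogen H8, and on the left it bears a formal negative charge. N9 bears the formal positive charge there; it is bonded to B8, joined by a double bond to C7, and also carries a methylene group that leads on to the methyl ester. C7 carries two methyl groups and no hydrogen. On the right both formal charges are gone, B8 holds its two methyl groups and N9, and C7 holds the former H8. As drawn, then, B8-H8 breaks and H8-C7 forms, while C7-N9 drops to a single bond.

The step drawn here, read from left to right, is a hydride shift from boron to carbon in the Lewis adduct of a borane and an imine. The step starts from the Lewis adduct of the borane and the imine, and the B-N bond stays; the saddle point and the path are computed here for that adduct alone, in the gas phase.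

Several questions about the saddle point between these two ends remain open. How high does it lie? Which number is meant by the barrier, given that one saddle point can be quoted as several correct numbers? How far does that number move when the same geometries are evaluated at other levels of theory? And where does the step end?

A figure requires a convention first: unless something else is named, an energy here is an electronic energy at ωB97M-V/def2-TZVP on geometries from B3LYP-D3(BJ)/def2-SVP in the gas phase and a barrier is counted from the reactant at its lowest located minimum. The transfer of H8 from B8 to C7 has a barrier that comes to 23.6 kcal/mol above the reactant at its lowest located minimum, in electronic energy at ωB97M-V/def2-TZVP//B3LYP-D3(BJ)/def2-SVP in the gas phase.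

The same saddle point can also be read at other levels of theory. Side by side, one set of structures, the saddle point and the minima on both sides as optimised at B3LYP-D3(BJ)/def2-SVP, gives a barrier in electronic energy above the reactant at its lowest located minimum in the gas phase of 24.4 kcal/mol at B3LYP-D3(BJ)/def2-SVP, 24.7 kcal/mol at B3LYP/6-31G(d), 24.8 kcal/mol at B3LYP-D3(BJ)/6-31G(d), 22.8 kcal/mol at PBE0-D3(BJ)/def2-SVP and 23.6 kcal/mol at ωB97M-V/def2-TZVP.

How far does each of these stand from the level that produced the geometries? The answer comes in three parts. To begin with, with B3LYP-D3(BJ)/def2-SVP as the reference, B3LYP/6-31G(d)//B3LYP-D3(BJ)/def2-SVP moves the barrier, counted from the reactant at its lowest located minimum, by no more than 0.3 kcal/mol, in electronic energy in the gas phase: the two values count as about the same. Next, with B3LYP-D3(BJ)/def2-SVP as the reference, B3LYP-D3(BJ)/6-31G(d)//B3LYP-D3(BJ)/def2-SVP moves the barrier, counted from the reactant at its lowest located minimum, by no more than 0.4 kcal/mol, in electronic energy in the gas phase: the two values count as about the same. Then, with B3LYP-D3(BJ)/def2-SVP as the reference, PBE0-D3(BJ)/def2-SVP//B3LYP-D3(BJ)/def2-SVP gives a barrier, counted from the reactant at its lowest located minimum, that is 1.6 kcal/mol lower, in electronic energy in the gas phase.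

What remains is the other end of the path, where the former H8 stands on C7. The step has a reaction energy that comes to -30.6 kcal/mol between the minima at the two ends of the path, in electronic energy at ωB97M-V/def2-TZVP//B3LYP-D3(BJ)/def2-SVP in the gas phase. The path has a reaction energy that comes to -30.6 kcal/mol between the minima at the two ends of the path, in electronic energy at B3LYP-D3(BJ)/def2-SVP in the gas phase.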